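A: The forecaster's first thought came from this drawing: `C1CCCC1O[c:2]1[cH:6][c:9](-c2nc(c(-c3ncccc3)n2CC(C)C)-c2ccccn2)ccc1OC.[CH3:3]>>c1([C:9]2[C@H:6]([C:2](OC3CCCC3)C(OC)=CC=2)[CH3:3])n(CC(C)C)c(c(n1)-c1ncccc1)-c1ncccc1`. It reasoned that the methyl radical would attack C6 and form a strong new bond. It expected an early transition state.

B: What would set the height of the barrier?

A: The forecaster pictured a plain benzene ring as its yardstick. It expected small polar effects, since the methyl radical should be nearly neutral.

B: And the substituents on this ring?

A: Attack at C6 should put spin on C2, C9 and the ring carbon para to C6. The forecaster reasoned that spin at C9 would spread into the attached imidazole ring. It expected the isobutyl group to twist that ring somewhat and limit the spread a little. It thought the cyclopentyloxy oxygen would give the spin at C2 some further help.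

B: Would all of that reach the barrier?

A: The forecaster reasoned that only part of this benefit would appear there, since the transition state should be early.

B: Might the neighbours of C6 get in the way of the radical?

A: The forecaster judged that they would hardly matter, since C6 carries only a hydrogen. It also expected the forming C6-C3 bond to stay long at the transition state.

B: So what exactly is this step?

A: The change drawn is an attack of a small carbon radical at a carbon of a six-membered aromatic ring.

B: And what stands behind the numbers?

A: The source of both geometries and energies is OrbMol v2, a neural network potential. Barriers count from the separate molecules, as gas-phase electronic energy. One initial conformer lies behind the barrier.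

B: How high is the climb?

A: The calculation yields a barrier that comes to 9.0 kcal/mol. The blind forecast of 7.5 kcal/mol for the barrier lies 1.5 kcal/mol under the calculated value.

B: And the two sides against each other?

A: The step comes with a -15.0 kcal/mol reaction energy between the isolated, relaxed molecules of the two sides.

B: What does the ring look like around C6 in the reactant?

A: The ring shows a C6-C2 separation of 1.38 Å at the start of the path and a C9-C6 distance of 1.40 Å at the path's reactant end.

B: At the saddle point?

A: The ring has C6-C2 measuring 1.41 Å at the transition state and a C9-C6 distance of 1.42 Å in the transition state.

B: And in the product?

A: The optimised structure shows C6-C2 at 1.50 Å at the product end and a C9-C6 distance of 1.50 Å at the product end. The new bond shows C6-C3 at 1.55 Å at the end of the path.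

B: What about that new bond at the transition state?

A: The computed structure has a C6-C3 separation of 2.18 Å at the transition state. The forecast of 2.28 Å for C6-C3 is 0.10 Å longer than the calculated value. The potential was built to copy ωB97M-V with def2-TZVPD. The energy of the separated reactants was raised by four tenths of a kcal/mol, a shift fitted to DFT on related steps.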